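Faced with `C#C[C:8](=O)[NH:2][CH2:3][C:6]#C>>[NH:2]=[CH2:3].C#C[C:8](=O)[C:6]#C`, the forecaster pictured a rearrangement through a small four-centre ring. Read from the drawing, N2 joins the methylene carbon C3 to the carbonyl carbon C8, C6 is the alkyne carbon attached to C3, and C8 also bears a second alkyne. Four bonds are involved: C3-C6 breaks, N2-C8 breaks, C8-C6 forms, and C3-N2 rises to a double bond. The ring in question holds C3, N2, C8 and C6, while the oxygen on C8 keeps its place in the drawn product.

The forecaster reasoned that two strong sigma bonds would be lost against only one made. It reasoned that the lone pair on N2 would become the pi bond of the imine. The forecaster argued that overlap would be poor in so small a ring, because the directional orbital of an alkyne carbon could not easily bridge C3 and C8. It expected the stabilisation of the amide to be lost as N2-C8 stretched. The imine and the diynone were expected to be clearly less stable than the amide, so the step should be strongly uphill. The forecaster concluded that the transition state would be pushed toward the product side, with both breaking bonds already long and the new C8-C6 bond substantially formed. It guessed a value for the barrier and for each of the two breaking bonds, and it expected a late transition state.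

The calculation locates a saddle point with a single imaginary frequency of 349i cm-1. How far have the breaking bonds stretched there? The bond from the methylene carbon to the migrating carbon starts at a C3-C6 distance of 1.47 Å at the reactant end of the path and reaches a C3-C6 distance of 2.47 Å at the transition state. The forecast of 2.15 Å for C3-C6 was 0.32 Å too short. The carbon-nitrogen bond of the amide goes from an N2-C8 distance of 1.37 Å at the reactant end of the path to an N2-C8 distance of 1.55 Å at the transition state. The forecast of 1.95 Å for N2-C8 was 0.40 Å too long. The new bond stands at a C8-C6 distance of 2.17 Å, on its way to a C8-C6 distance of 1.46 Å at the product end of the path. C8-C6 at the transition state, 2.17 Å, is shorter than C3-C6, 2.47 Å.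

Distances are one measure of the motion, and electron distribution is another. By bond order is meant the Wiberg bond order in the IAO basis, by charge the IAO charge, at B3LYP-D3(BJ)/def2-SVP. The optimised saddle point carries a bond order of 0.36 for C8-C6 at the transition state, a bond order of 0.14 for C3-C6 and a bond order of 0.78 for N2-C8. The emerging imine bond shows a bond order of 1.64 for C3-N2. Set against both ends of the path, C3-C6 has made 87% of its change in bond order, while C8-C6 has made 35% of its change in bond order. For the amide bond, N2-C8 has made 35% of its change in bond order. Over the three bonds, the computed figure is this: on average the three forming and breaking bonds stand at 52% of their change in bond order. The blind forecast that the transition state would be late does not hold: the transition state is central.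

What does the sequence of events look like? Along the path C3-C6 changes before C8-C6, and along the path N2-C8 lags behind C3-C6. The path has a single stage. The motion across the saddle point divides among the three bonds: C8-C6 makes up 63% of the stretching of the three forming and breaking bonds in the imaginary mode, C3-C6 makes up 27% of the stretching of the three forming and breaking bonds in the imaginary mode and N2-C8 makes up 10% of the stretching of the three forming and breaking bonds in the imaginary mode. The atoms of the ring also carry charges. The migrating carbon has -0.04 e on C6 at the reactant end of the path and then -0.29 e on C6 at the transition state. The methylene carbon has -0.15 e on C3 at the reactant end of the path and then 0.02 e on C3 at the transition state.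

What remains is the height of the climb. Unless something else is named, an energy here is an electronic energy at M06-2X/def2-TZVP on geometries from B3LYP-D3(BJ)/def2-SVP in the gas phase, and a barrier is counted from the minimum at the reactant end of the path. The two ends of the path are separated by a reaction energy in electronic energy between the minima at the two ends of the path at M06-2X/def2-TZVP//B3LYP-D3(BJ)/def2-SVP in the gas phase that comes to 37.9 kcal/mol. For the saddle point itself, on the geometries optimised at B3LYP-D3(BJ)/def2-SVP, the saddle point's and those of the minima on both sides, the barrier in electronic energy above the minimum at the reactant end of the path in the gas phase comes to 91.7 kcal/mol at B3LYP-D3(BJ)/def2-SVP, 92.7 kcal/mol at ωB97M-V/def2-TZVP and 93.9 kcal/mol at M06-2X/def2-TZVP. The blind forecast of 75.0 kcal/mol for the barrier in electronic energy above the minimum at the reactant end of the path at M06-2X/def2-TZVP//B3LYP-D3(BJ)/def2-SVP in the gas phase was 18.9 kcal/mol too low.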